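Which bonds have to be made and broken in `C[C:10]1=[CH:1][CH2:13][CH2:4][CH:5]=[C:9]1F.N#C/[CH:8]=[CH:2]/C#N>>C[c:10]1[cH:1][cH:13][cH:4][cH:5][c:9]1F.N#C[CH2:8][CH2:2]C#N`? H13-C13 and C4-H4 have to break, and H13-C8 and H4-C2 have to form. As drawn, from left to right, this step is a transfer of two hydrogens from a dihydroarene to an alkene, drawn as one step.

What does the drawing tell us before any energy is asked for? The molecule `C[C:10]1=[CH:1][CH2:13][CH2:4][CH:5]=[C:9]1F` is a six-membered ring. C13 and C4 are neighbours in that ring, and each carries two hydrogens; H13 leaves C13 and H4 leaves C4. C8 and C2 are the two doubly bonded carbons of `N#C/[CH:8]=[CH:2]/C#N`, and each bears a cyano group. H13 ends on C8 and H4 ends on C2. C8-C2 drops to a single bond, C13-C4 gains double-bond character, and the products are `Cc1ccccc1F` and `N#CCCC#N`.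

A barrier is always a barrier at some level, and a sceptic asks for that level before the number. The saddle point and the minima on both sides were optimised at B3LYP-D3(BJ)/def2-SVP, and every other level here is a single point on those geometries. How high is the barrier at each of these levels? How far does each value stand from the value at the geometry's own level? Here the level is B3LYP-D3(BJ)/def2-SVP in the gas phase, energies are told in electronic energy and a barrier is measured from the separated molecules, save where something else is named. The calculation gives the step a 19.1 kcal/mol barrier in electronic energy above the separated molecules at B3LYP-D3(BJ)/def2-SVP in the gas phase.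

Now change one thing at a time, beginning with the basis set. On those geometries the step shows a 22.5 kcal/mol barrier in electronic energy above the separated molecules at B3LYP-D3(BJ)/def2-TZVP//B3LYP-D3(BJ)/def2-SVP in the gas phase. Then comes another functional, and on the same geometries the step shows a 27.3 kcal/mol barrier in electronic energy above the separated molecules at M06-2X/6-31G(d)//B3LYP-D3(BJ)/def2-SVP in the gas phase. That same functional with a second basis set brings a 28.7 kcal/mol barrier in electronic energy above the separated molecules at M06-2X/def2-TZVP//B3LYP-D3(BJ)/def2-SVP in the gas phase. One further functional remains, and for it the step has an 18.2 kcal/mol barrier in electronic energy above the separated molecules at PBE0-D3(BJ)/def2-TZVP//B3LYP-D3(BJ)/def2-SVP in the gas phase.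

What of the two ends of the step, apart from the height between them? The step carries a -37.9 kcal/mol reaction energy in electronic energy between the separate, relaxed molecules of the two sides at B3LYP-D3(BJ)/def2-SVP in the gas phase. Beside it stand a -37.8 kcal/mol reaction energy in electronic energy between the separate, relaxed molecules of the two sides at B3LYP-D3(BJ)/def2-TZVP//B3LYP-D3(BJ)/def2-SVP in the gas phase and a -39.1 kcal/mol reaction energy in electronic energy between the separate, relaxed molecules of the two sides at M06-2X/6-31G(d)//B3LYP-D3(BJ)/def2-SVP in the gas phase. Two further values complete the set: a -39.4 kcal/mol reaction energy in electronic energy between the separate, relaxed molecules of the two sides at M06-2X/def2-TZVP//B3LYP-D3(BJ)/def2-SVP in the gas phase and a -39.1 kcal/mol reaction energy in electronic energy between the separate, relaxed molecules of the two sides at PBE0-D3(BJ)/def2-TZVP//B3LYP-D3(BJ)/def2-SVP in the gas phase.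

How large is each shift against the geometry's own level? Take the levels in the same order once more. For the change of basis set, from B3LYP-D3(BJ)/def2-SVP to B3LYP-D3(BJ)/def2-TZVP//B3LYP-D3(BJ)/def2-SVP the barrier, counted from the separated molecules, rises by 3.4 kcal/mol; both barriers are in electronic energy in the gas phase. Turning to the next functional, from B3LYP-D3(BJ)/def2-SVP to M06-2X/6-31G(d)//B3LYP-D3(BJ)/def2-SVP the barrier, counted from the separated molecules, rises by 8.2 kcal/mol; both barriers are in electronic energy in the gas phase. With its second basis set, from B3LYP-D3(BJ)/def2-SVP to M06-2X/def2-TZVP//B3LYP-D3(BJ)/def2-SVP the barrier, counted from the separated molecules, rises by 9.6 kcal/mol; both barriers are in electronic energy in the gas phase. And for the remaining functional, from B3LYP-D3(BJ)/def2-SVP to PBE0-D3(BJ)/def2-TZVP//B3LYP-D3(BJ)/def2-SVP the barrier, counted from the separated molecules, moves by 0.9 kcal/mol: the two values count as about the same; both barriers are in electronic energy in the gas phase.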